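Which bonds have to be made and which broken in `c1cncc([C:7](c2cccnc2)=[O+:5][O-:6])c1.C[OH:3]>>C[O:3][C:7](c1cccnc1)(c1cccnc1)[O:5][OH:6]`? Two bonds form, C7-O3 and O6-H3, and one breaks, O3-H3. The step drawn here, read from left to right, is an addition of the O-H bond of a single water or alcohol molecule across a carbonyl oxide, computed in the gas phase. Of the two molecules, partner A is `[O-:6][O+:5]=[C:7](c1cccnc1)c1cccnc1`, which bears O5, O6 and C7, and partner B is `C[OH:3]`, which bears H3 and O3.

What sits at the reacting atoms? C7 carries two pyridine rings and a double bond to O5. O5 bears the formal positive charge, and O6, bonded to O5, bears the formal negative charge. O3 carries a methyl group and H3. In the product C7 holds O3, O5 and both rings, O6 holds the former H3, and C7-O5 drops to a single bond. H3 therefore has to travel from O3 to O6.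

Several things remain open. How long are the three bonds at the saddle point? How far has each come, and are they level with one another? Which orbitals face each other, what does the bending cost, and how high is the climb?

Start with the geometry. The saddle point, with a single imaginary frequency of 684i cm-1, has 2.07 Å for C7-O3 and 1.33 Å for O6-H3 and 1.13 Å for O3-H3 at the transition state. A length needs its end points for comparison, and the path has a C7-O3 distance of 1.41 Å and an O6-H3 distance of 0.98 Å at the product end of the path, and an O3-H3 distance of 0.98 Å at the reactant end of the path.

Lengths alone leave the progress of each bond unsettled. Bond orders are Wiberg bond orders in the IAO basis and charges are IAO charges, at B3LYP-D3(BJ)/def2-SVP. In these terms, C7-O3 stands at 30% of its change in bond order at the transition state; O6-H3 stands at 34% of its change in bond order; O3-H3 stands at 33% of its change in bond order. C7-O3, O6-H3 and O3-H3 are about equally far along at the transition state, with a synchronicity of 0.97 at the transition state. Along the path O6-H3 and O3-H3 change together. What has become of the drawn double bond at this point? The optimised structure has C7-O5 with a bond order of 1.28 at the transition state. Which bonds carry the motion of the imaginary mode? Of the stretching of the three forming and breaking bonds in the imaginary mode, O6-H3 makes up 59%; of the stretching of the three forming and breaking bonds in the imaginary mode, O3-H3 makes up 37%. And where on the path does this point lie? This is an early transition state, and the path runs in one stage.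

Now the energies. Unless something else is named, an energy here is an electronic energy at ωB97M-V/def2-TZVP on geometries from B3LYP-D3(BJ)/def2-SVP in the gas phase and a barrier is counted from the separated molecules. Which pair of frontier orbitals lies closer across the two partners? The gap from the HOMO of partner A to the LUMO of partner B at B3LYP-D3(BJ)/def2-SVP, 7.7 eV, is larger than the gap from the HOMO of partner B to the LUMO of partner A at B3LYP-D3(BJ)/def2-SVP, 4.2 eV. What does it cost to bend each partner into shape? The electronic distortion energy of partner A at B3LYP-D3(BJ)/def2-SVP in the gas phase, 16.8 kcal/mol, is larger than that of partner B, 12.5 kcal/mol. Once bent, the partners meet with an electronic interaction energy of -36.4 kcal/mol between the two distorted partners at the transition state at B3LYP-D3(BJ)/def2-SVP in the gas phase.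

How high is the barrier? The calculation gives a barrier of -4.8 kcal/mol at ωB97M-V/def2-TZVP//B3LYP-D3(BJ)/def2-SVP in the gas phase, in electronic energy, above the separated molecules. Beside it stands a barrier of 6.5 kcal/mol at ωB97M-V/def2-TZVP//B3LYP-D3(BJ)/def2-SVP in the gas phase, in electronic energy, above the complex of the two partners. Counted from the separated molecules this barrier is negative: the two first bind to a complex 11.3 kcal/mol below them, and the saddle point still lies below where they started.

Where does the step end? It closes with a reaction energy of -44.8 kcal/mol at ωB97M-V/def2-TZVP//B3LYP-D3(BJ)/def2-SVP in the gas phase, in electronic energy, between the separate, relaxed molecules of the two sides.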